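Bonds to make and break in `C1c2[nH]c3c(c2[C@H]2[C@@](c4c2[c:1]c(cc4)OC[CH:5]=[CH2:9])(O)C1)cc(OC)cc3>>c12c([C@@]3(O)[C@@H]2c2c([nH]c4ccc(cc42)OC)CC3)ccc2OC[C@@H:5]([CH2:9])[c:1]21`: C5-C1 forms, and nothing is drawn as breaking. C9-C5 falls to a single bond, drawn double in the reactant and single in the product. The step is a closure of a five-membered ring by an aryl radical on an allyl group.

Who sits where? In the reactant C1 is the radical site on the aromatic ring, with no hydrogen on it. One neighbour of C1 bears the ether oxygen, and the other is a ring-fusion carbon. The oxygen carries the allyl group, whose inner carbon is C5 and whose terminal methylene is C9. The link from C1 to C5 runs through the oxygen-bearing ring carbon, the oxygen and the methylene next to C5. In the product C5 is a ring carbon bonded to C1, and C9 is a pendant methylene carrying the unpaired electron. So the radical site moves from C1 on the aromatic ring to C9 outside the new ring.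

Open points for these notes: how far apart are C5 and C1 at the transition state, what has happened to C9-C5 there, how high is the climb, and where does the step finish?

The optimised transition state has a C5-C1 separation of 2.31 Å at the transition state, beside a C5-C1 distance of 1.51 Å in the path's last minimum. For the other bond the computation returns C9-C5 of length 1.32 Å at the path's start, then C9-C5 at 1.34 Å in the transition state, then C9-C5 at 1.48 Å at the end of the path.

Now the energies. OrbMol v2 (a neural network potential) gave both geometries and energies. For everything here, barriers start from the reactant-side minimum, as gas-phase free energy (low modes after Grimme, 298 K, 1 atm). The climb comes out as a 2.4 kcal/mol barrier. The step finishes with a -34.6 kcal/mol reaction energy between the path's two minima. The path was traced from a single starting conformer. The potential approximates ωB97M-V in def2-TZVPD.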